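The oxazol-2-yl member is drawn as `C=C[N:5]=[N+:7]=[N-:4].c1coc(C[C:3]#[CH:2])n1>>C=C[n:5]1[n:7][n:4][c:3](Cc2ncco2)[cH:2]1`, and the acetoxymethyl member as `C=C[N:5]=[N+:7]=[N-:4].CC(=O)OCC[C:3]#[CH:2]>>C=C[n:5]1[n:7][n:4][c:3](CCOC(C)=O)[cH:2]1`.

Taken from left to right as drawn, the one reaction is a 1,3-dipolar cycloaddition of an azide to an alkyne and so is the other.

One group separates the two members: the side chain of the alkyne ends in an oxazol-2-yl group in the oxazol-2-yl member and in an acetoxymethyl group in the acetoxymethyl member. The left-hand side of each member holds two molecules: vinyl azide, with its vinyl group on N5, and a terminal alkyne, with a hydrogen on C2 and the side chain on C3. The right-hand side of each member holds one molecule, which carries a new five-membered ring of three nitrogens and two carbons. The ring runs N5, N7, N4, C3, C2. Two bonds stand on the right-hand side that the left-hand side lacks: N5-C2 and N4-C3. As drawn, no pair of bonded atoms comes apart; the triple bond between C2 and C3 is gone, and those two atoms stay joined within the ring. The changed group sits further off from the atoms whose bonds change. On the left-hand side, a methylene carbon stands between it and alkyne carbon C3; on the right-hand side, that same methylene carbon stands between it and ring carbon C3.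

The four reaction energies are electronic energies, computed for the gas phase; lower means more negative or less positive, and a lower member is named only where the two differ by more than 1.0 kcal/mol; reactants and products keep the structures optimised at B3LYP-D3(BJ)/def2-SVP, at whichever level their energy is computed; one definition serves both members: right-hand side less left-hand side, taken between the separate, relaxed molecules of the two sides.

The oxazol-2-yl member has a reaction energy of -75.6 kcal/mol at B3LYP-D3(BJ)/def2-SVP, the acetoxymethyl member one of -73.3 kcal/mol: a difference of 2.3 kcal/mol, and the oxazol-2-yl member lies lower.

For the reaction energy at ωB97M-V/def2-TZVP the calculation returns -75.2 kcal/mol for the oxazol-2-yl member and -72.9 kcal/mol for the acetoxymethyl member; the difference comes to 2.3 kcal/mol, and the lower value belongs to the oxazol-2-yl member.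

The difference, the acetoxymethyl member's reaction energy less the oxazol-2-yl member's, is itself a reaction energy: that of a formal exchange, the acetoxymethyl member's reaction run forwards and the oxazol-2-yl member's run backwards.

From B3LYP-D3(BJ)/def2-SVP to ωB97M-V/def2-TZVP, +0.4 kcal/mol is the shift of the oxazol-2-yl member's reaction energy and +0.4 kcal/mol that of the acetoxymethyl member's; the difference is +2.3 kcal/mol both times: unchanged to the tenth.

From 327 reactions of this class 420 pairs were formed and counted: this change of level shifts a reaction energy by 0.6 kcal/mol and the difference within a pair by 0.4 kcal/mol, median sizes; in eight pairs out of ten the difference changes by at most 0.8 kcal/mol; ranking is possible at B3LYP-D3(BJ)/def2-SVP for 264 pairs: at ωB97M-V/def2-TZVP the ranking comes out the same in 237, opposite in none, too close to call in 27; this pair was itself counted.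

Looking ahead to the next pair of this class, estimate the difference at ωB97M-V/def2-TZVP by the one at B3LYP-D3(BJ)/def2-SVP; eight times out of ten the two lie within 0.8 kcal/mol; in 237 of the 264 ranked pairs the lower member stays the same; single reaction energies are shifted more, but less than twice as much: 0.6 kcal/mol against 0.4 kcal/mol in the median; agreement between the two settings is counted; the accuracy of either level is a separate matter.

The rule holds exactly here: the difference is the same to the tenth at both settings; the oxazol-2-yl member stays the lower member, at B3LYP-D3(BJ)/def2-SVP and at ωB97M-V/def2-TZVP.

How often such an estimate holds was counted on some computed cases of the class; for further cases it may hold less often.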